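Let us start with what the two paths share. Both begin from one molecule, `C=CCOc1ccc(C2CC2)cc1`, and on the board we label it `C1CC1[c:3]1[cH:13][cH:12][c:10]([O:9][CH2:1][CH:11]=[CH2:4])[cH:6][cH:8]1`. Oxygen O9 stands on the ring carbon C10 and carries a chain of three carbons: C1 is bonded to O9, and a double bond joins C11 to C4 at the end of the chain. Next to C10 in the ring stands C12, which bears a hydrogen. Then comes C13, then C3, which carries the cyclopropyl group and lies opposite C10 in the ring.

Now we mark the bonds that change on both paths. C12-C4 forms. O9-C1 breaks. The chain has moved from oxygen to the ring, and it is now attached through C4, the atom that was its free end. Within the chain, C1-C11 rises to a double bond and C11-C4 drops to a single bond. At the ring, C10-O9 rises to a double bond and C12-C10 drops to a single bond. Further round, C12-C13 drops to a single bond and C13-C3 rises to a double bond. The cyclopropyl group stays on C3 throughout, and the product is a ring ketone with a new stereocentre at C12.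

Six atoms make up the ring of the transition state: O9, C1, C11, C4, C12 and C10. C12-C13 and C13-C3 lie outside that ring.

Where, then, is the fork? It lies in the shape of that ring. One path goes through a boat, `c1c[c:3](C2CC2)[cH:13][cH:12][c:10]1[O:9][CH2:1][CH:11]=[CH2:4]>>C1=C[C:3](C2CC2)=[CH:13][C@H:12]([CH2:4][CH:11]=[CH2:1])[C:10]1=[O:9]`, and the other through a chair, `C1CC1[c:3]1[cH:13][cH:12][c:10]([O:9][CH2:1][CH:11]=[CH2:4])[cH:6][cH:8]1>>C1CC1[C:3]1=[CH:13][C@@H:12]([CH2:4][CH:11]=[CH2:1])[C:10](=[O:9])[CH:6]=[CH:8]1`. The products carry the same atoms and the same bonds, and they are drawn as mirror images: `C=CC[C@H]1C=C(C2CC2)C=CC1=O` from the boat, `C=CC[C@@H]1C=C(C2CC2)C=CC1=O` from the chair. The sense drawn at C12 is arbitrary, since the reactant is achiral and each path gives both enantiomers.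

That leaves several questions on the board. Where along the path does each transition state stand? Of the bond that breaks and the bond that forms, which has come further in each? How high is each barrier? And what sets the two transition states apart?

To talk about progress in a bond we need a yardstick: bond orders are Wiberg bond orders in the IAO basis and charges are IAO charges, at B3LYP-D3(BJ)/def2-SVP. As for where the saddle points stand, the transition state is central in both paths. We take the boat now and look at the two bonds at the heart of the shift. O9-C1 is further along than C12-C4 at the boat transition state. We turn to the chair and put the same question. O9-C1 is further along than C12-C4 at the chair transition state.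

Now we come to the heights, and we fix our convention for them. Unless something else is named, an energy here is an electronic energy at ωB97M-V/def2-TZVP on geometries from B3LYP-D3(BJ)/def2-SVP in the gas phase, and a barrier is counted from the reactant at its lowest located minimum. Setting the chair beside the boat, going from the chair path to the boat path raises the barrier in electronic energy above the reactant at its lowest located minimum at ωB97M-V/def2-TZVP//B3LYP-D3(BJ)/def2-SVP in the gas phase by 4.9 kcal/mol, from 39.9 kcal/mol to 44.8 kcal/mol. For the fork on our board, the chair path is favoured over the boat path, of the paths computed.

What separates the two saddle points? We go through the ring atoms and the two bonds that we have been watching. Side by side, the two paths are about the same in the share of its change in bond order that C12-C4 has made, the share of its change in bond order that O9-C1 has made, the charge on C12, the charge on O9, the charge on C1 and the charge on C4, all at the transition state. We move along the arrow to the two products. In the calculation the boat path has a reaction energy of 8.6 kcal/mol in electronic energy between the separate, relaxed molecules of the two sides at ωB97M-V/def2-TZVP//B3LYP-D3(BJ)/def2-SVP in the gas phase on the boat path. The chair path comes to a reaction energy of 8.6 kcal/mol in electronic energy between the separate, relaxed molecules of the two sides at ωB97M-V/def2-TZVP//B3LYP-D3(BJ)/def2-SVP in the gas phase on the chair path. Here the reaction energy in electronic energy between the separate, relaxed molecules of the two sides at ωB97M-V/def2-TZVP//B3LYP-D3(BJ)/def2-SVP in the gas phase on the chair path, 8.6 kcal/mol, and that on the boat path, 8.6 kcal/mol, are about the same. One last line goes on the board beside the gap: the barrier in electronic energy above the reactant at its lowest located minimum at B3LYP-D3(BJ)/def2-SVP in the gas phase on the chair path, 34.0 kcal/mol, is lower than that on the boat path, 37.6 kcal/mol.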